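`c1ccc([CH:3]=[N+:5]=[N-:4])cc1.COC(OC)[C:7]#[CH:6]`

Five atoms make up the ring in which the bonds change: C3, N5, N4, C6 and C7. What is drawn can be checked by anyone, and the drawing comes at the start: `c1ccc([CH:3]=[N+:5]=[N-:4])cc1.COC(OC)[C:7]#[CH:6]>>COC(OC)[C:7]1=[CH:6][N:4]=[N:5][C@@H:3]1c1ccccc1`. As drawn, from left to right, this step is a 1,3-dipolar cycloaddition of a diazo compound to an alkyne.

Check the left-hand partner atom by atom. C3 carries a hydrogen and the phenyl ring, and it is joined by a double bond to N5. N5 is the central nitrogen, with a formal positive charge, and it is joined by a double bond to N4, the terminal nitrogen, with a formal negative charge. Now the right-hand partner. C6 is the terminal carbon of the triple bond and carries a hydrogen; C7 is the inner carbon and carries the carbon with the two methoxy groups.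

Which atoms must meet? The ring on the right of the arrow settles that: C3 is bonded to C7, and N4 is bonded to C6, so two bonds form, C3-C7 and N4-C6. Count the bonds at C6 in that ring: the hydrogen, C7 and N4. Count those at C3 too: the hydrogen, the phenyl ring, N5 and C7. C3-N5 drops to a single bond there, and C7-C6 is drawn double, where it was triple. N4-N5 is drawn double on both sides of the arrow.

The drawing ends there, and the numbers need terms of their own: the setting, unless another is named: electronic energy, B3LYP-D3(BJ)/def2-SVP, the gas phase, with a barrier measured from the complex of the two partners. The bond orders are of Wiberg's kind, in the IAO basis.

How far apart do C3 and C7 stand, and N4 and C6, on the way up? 24% into the stretch of the path in which the bonds change, the electronic energy at B3LYP-D3(BJ)/def2-SVP in the gas phase stands at 16.8 kcal/mol above the complex of the two partners; C3-C7 is 2.37 Å long (bond order 0.18), N4-C6 is 2.35 Å long (0.18). Where does the transition state of the ring of C3, N5, N4, C6 and C7 lie? The transition state comes at 34% of the stretch of the path in which the bonds change. And how high is the saddle point that C3 and C7, N4 and C6 must pass? The climb comes out as an 18.0 kcal/mol barrier in electronic energy above the complex of the two partners at B3LYP-D3(BJ)/def2-SVP in the gas phase. Beside it stands a 20.4 kcal/mol barrier in electronic energy above the complex of the two partners at ωB97M-V/def2-TZVP//B3LYP-D3(BJ)/def2-SVP in the gas phase. How far have the forming bonds C3-C7 and N4-C6 come there, taken as a pair? At the transition state the two forming bonds stand, on average, at 27% of their change in bond order; under 40% counts as early and over 60% as late, so it is early; the per cent of the stretch measures something else, the place on the way. The path runs in one stage.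

How long are C3-C7 and N4-C6 on the far side of the saddle point? 50% into the stretch of the path in which the bonds change, the electronic energy at B3LYP-D3(BJ)/def2-SVP in the gas phase stands at 13.5 kcal/mol above the complex of the two partners; C3-C7 is 2.06 Å long (bond order 0.53), N4-C6 is 2.08 Å long (0.51).

From the point at 50% of that stretch the energy has 60.1 kcal/mol yet to fall to the minimum at the product end of the path. The calculation gives a reaction energy of -46.6 kcal/mol in electronic energy between the minima at the two ends of the path at B3LYP-D3(BJ)/def2-SVP in the gas phase.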